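`CCC(=O)[C:6]1=[CH:4][CH:5]=[CH:3][C@H:7]1[SiH3:1]`

Let us start at the board with the ring as drawn. It is a five-membered carbon ring, and two neighbouring atoms carry the groups we care about. C7 is the saturated ring carbon, and it bears the silyl group and one hydrogen. Next to it, C6 sits in a ring double bond to C4, and it carries the propanoyl group. C3 is the other ring neighbour of C7, and the second ring double bond joins it to C5. Here is the step we want to talk through: `CCC(=O)[C:6]1=[CH:4][CH:5]=[CH:3][C@H:7]1[SiH3:1]>>CCC(=O)[C@:6]1([SiH3:1])[CH:4]=[CH:5][CH:3]=[CH:7]1`. As drawn, from left to right, this step is a [1,5]-sigmatropic shift of a silyl group around a cyclopentadiene ring.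

We walk through the bonds on the board. Si1-C6 forms and Si1-C7 breaks. C7-C3 rises to a double bond and C4-C5 rises to a double bond. C6-C4 drops to a single bond and C5-C3 drops to a single bond. The silyl group and the propanoyl group now share C6.

What should this cost? The forecaster pictured large, soft silicon bridging C6 and C7 over the ring face. It reasoned that silyl groups should migrate easily in such rings. On this s-trans path the forecaster expected a weak interaction between the acyl group and the migrating silyl group. It thought the main cost would be the bridging itself plus the conjugation already being lost at the transition state. The forecaster concluded that the barrier should sit just above the bare bridging cost.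

And where should the step end? The forecaster argued that the carbonyl, conjugated with the ring diene in the reactant, should be cut off from the ring in the product. It reasoned that this trade should make the step uphill. It expected a partial offset from the silyl group's liking for the saturated position, but this was a mistake, since the silyl group sits on a saturated carbon in both the reactant and the product.

For the count itself, barriers are counted from the reactant at its lowest located minimum; unless something else is named they are given in electronic energy, in the gas phase, at ωB97M-V/def2-TZVP//B3LYP-D3(BJ)/def2-SVP. The climb to the saddle point comes out as a barrier in electronic energy above the reactant at its lowest located minimum at ωB97M-V/def2-TZVP//B3LYP-D3(BJ)/def2-SVP in the gas phase that comes to 14.0 kcal/mol. The blind forecast of 15.0 kcal/mol for the barrier in electronic energy above the reactant at its lowest located minimum at ωB97M-V/def2-TZVP//B3LYP-D3(BJ)/def2-SVP in the gas phase came out 1.0 kcal/mol too high, which counts as a hit.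

The path also has a starting point of its own, the minimum it reaches on the reactant side. Here the calculation has a barrier in electronic energy above the minimum at the reactant end of the path at ωB97M-V/def2-TZVP//B3LYP-D3(BJ)/def2-SVP in the gas phase that comes to 13.0 kcal/mol.

Next we keep the geometries and change the level. With the saddle point and the minima on both sides kept as optimised at B3LYP-D3(BJ)/def2-SVP, the barrier in electronic energy above the reactant at its lowest located minimum in the gas phase comes to 16.8 kcal/mol at B3LYP-D3(BJ)/def2-SVP, 16.1 kcal/mol at B3LYP-D3(BJ)/def2-TZVP, 14.0 kcal/mol at M06-2X/6-31G(d), 13.5 kcal/mol at PBE0-D3(BJ)/def2-TZVP and 14.0 kcal/mol at ωB97M-V/def2-TZVP. Now we take the shifts one at a time. Going from B3LYP-D3(BJ)/def2-SVP to B3LYP-D3(BJ)/def2-TZVP//B3LYP-D3(BJ)/def2-SVP, in electronic energy in the gas phase, moves the barrier, counted from the reactant at its lowest located minimum, by 0.7 kcal/mol, which counts as about the same. Next on the board, going from B3LYP-D3(BJ)/def2-SVP to M06-2X/6-31G(d)//B3LYP-D3(BJ)/def2-SVP, in electronic energy in the gas phase, lowers the barrier, counted from the reactant at its lowest located minimum, by 2.7 kcal/mol. And beside it, going from B3LYP-D3(BJ)/def2-SVP to PBE0-D3(BJ)/def2-TZVP//B3LYP-D3(BJ)/def2-SVP, in electronic energy in the gas phase, lowers the barrier, counted from the reactant at its lowest located minimum, by 3.2 kcal/mol.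

The path ends with a reaction energy in electronic energy between the minima at the two ends of the path at ωB97M-V/def2-TZVP//B3LYP-D3(BJ)/def2-SVP in the gas phase that comes to 4.4 kcal/mol. The same path carries a reaction energy in electronic energy between the minima at the two ends of the path at B3LYP-D3(BJ)/def2-SVP in the gas phase that comes to 6.6 kcal/mol. The step also shows a reaction energy in electronic energy between the separate, relaxed molecules of the two sides at ωB97M-V/def2-TZVP//B3LYP-D3(BJ)/def2-SVP in the gas phase that comes to 4.4 kcal/mol. The blind forecast of 3.0 kcal/mol for the reaction energy in electronic energy between the separate, relaxed molecules of the two sides at ωB97M-V/def2-TZVP//B3LYP-D3(BJ)/def2-SVP in the gas phase came out 1.4 kcal/mol too low, which counts as a hit.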